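Let us begin at the reactant end of the path, where every bond still stands as drawn. Here is the whole step, with the reacting atoms labelled: `O=C(C(F)(F)F)[C:8]1=[C:9](C(F)(F)F)[C@H:3]2CC[C@@H:5]1[C:2]2=[O:1]>>[O+:1]#[C-:2].O=C(C(F)(F)F)[C:8]1=[CH:5]CC[CH:3]=[C:9]1C(F)(F)F`.

Start on the left. Where is the carbonyl group? Its carbon C2, double-bonded to O1, is joined to two ring carbons, C3 and C5, and forms a one-atom bridge between them. C3 and C5 are linked in two further ways: by a chain of two methylene groups, and through C8 and C9, which share a double bond. What sits on that double bond? C9 carries a trifluoromethyl group, and C8 carries a carbonyl group that ends in another trifluoromethyl group.

Now look at the right side. C2 and O1 have gone off on their own as a diatomic molecule. What remains is a ring of six carbons with two ring double bonds, and the side groups are still in place.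

Which bonds must change, then? C3-C2 and C5-C2 break. C5-C8 and C9-C3 each rise to a double bond, C2-O1 rises to a triple bond, and C8-C9 drops to a single bond. The step drawn here, read from left to right, is a cheletropic loss of carbon monoxide from a cyclic ketone to a diene.

You have the structures, so let us turn to the path itself. For the bonds, the bond orders are of Wiberg's kind, in the IAO basis and the charges are IAO charges. For the energies along the way, here the level is B3LYP-D3(BJ)/def2-SVP in the gas phase, energies are told in electronic energy and a barrier is measured from the minimum at the reactant end of the path, save where something else is named.

Keep your eye on C2 and its bonds to C3 and C5. At 51% of the stretch of the path in which the bonds change, the electronic energy at B3LYP-D3(BJ)/def2-SVP in the gas phase is 31.2 kcal/mol above the minimum at the reactant end of the path, with C5-C2 at 1.85 Å (bond order 0.59), C3-C2 at 2.30 Å (0.31).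

Where does the transition state lie? The transition state comes at 56% of the stretch of the path in which the bonds change. How high is that saddle point? The calculation gives a barrier that comes to 31.8 kcal/mol above the minimum at the reactant end of the path, in electronic energy at B3LYP-D3(BJ)/def2-SVP in the gas phase. Beside it stands a barrier that comes to 34.5 kcal/mol above the minimum at the reactant end of the path, in electronic energy at ωB97M-V/def2-TZVP//B3LYP-D3(BJ)/def2-SVP in the gas phase.

You have two bonds on one carbon here. Which of the two has come further at the transition state? At the transition state, C3-C2 is further along than C5-C2. And over the whole path, do they part together, or one after the other? Along the path C3-C2 changes before C5-C2.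

Look again at C2 and its links to C3 and C5. At 100% of the stretch of the path in which the bonds change, the electronic energy at B3LYP-D3(BJ)/def2-SVP in the gas phase is 16.9 kcal/mol above the minimum at the reactant end of the path, with C5-C2 at 2.54 Å (bond order 0.06), C3-C2 at 2.77 Å (0.03). The path goes on beyond the point at 100% of that stretch: the energy there is still 10.8 kcal/mol above the minimum at the product end of the path. The calculation gives a reaction energy of 6.1 kcal/mol between the minima at the two ends of the path, in electronic energy at B3LYP-D3(BJ)/def2-SVP in the gas phase.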